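`C[C:3]1=[CH:7][CH:4]=[CH:5]C1.FC(F)(F)[CH:8]=[O:2]>>C[C@:3]12C[C@H:5]([CH:4]=[CH:7]1)[C@H:8](C(F)(F)F)[O:2]2`

`COC(=O)[C:3]1=[CH:7][CH:4]=[CH:5]C1.FC(F)(F)[CH:8]=[O:2]>>COC(=O)[C@@:3]12C[C@@H:5]([CH:4]=[CH:7]1)[C@@H:8](C(F)(F)F)[O:2]2`

The two reactions shown share their class: either one, taken from left to right as drawn, is a hetero-Diels-Alder reaction of a diene with a heterodienophile.

The methyl member and the methoxycarbonyl member share their aldehyde partner and the labelled atoms of their carbon ring. Each left-hand side holds two separate molecules: a five-membered carbon ring with the double bonds C7-C3 and C5-C4, and an aldehyde with a trifluoromethyl group on C8 and the double bond C8-O2. Each right-hand side holds one bicyclic molecule, made up of every atom of the left-hand side.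

That molecule has two bonds that the left-hand side lacks: C5-C8 forms, and C3-O2 forms. These two bonds join the aldehyde to the carbon ring and close a six-membered ring of C3, C7, C4, C5, C8 and O2, in which the unlabelled methylene carbon of the original ring is a one-atom bridge between C3 and C5. C7-C3 drops to a single bond, as do C5-C4 and C8-O2, and C4-C7 rises to a double bond.

The one group that is changed is the group on C3: a methyl group in the methyl member, and a methoxycarbonyl group, attached through its carbonyl carbon, in the methoxycarbonyl member. On the left-hand side, this group sits directly on C3, an atom of the double bond C7-C3. On the right-hand side, it sits on the same atom, which now also carries the new bond to O2.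

Right-hand side less left-hand side, taken between the separate, relaxed molecules of the two sides: that is either member's reaction energy; reaction energies are ranked with their signs, the more negative being the lower, and not ranked at 1.0 kcal/mol or less apart; what is compared throughout is the electronic reaction energy in the gas phase; the four numbers rest on the structures optimised at B3LYP-D3(BJ)/def2-SVP.

The methyl member has a reaction energy of -21.4 kcal/mol at M06-2X/def2-TZVP, the methoxycarbonyl member one of -13.1 kcal/mol; the two differ by 8.3 kcal/mol, with the methyl member the lower.

At ωB97M-V/def2-TZVP, -22.4 kcal/mol is computed as the reaction energy of the methyl member, -14.6 kcal/mol as that of the methoxycarbonyl member: the methyl member is lower in reaction energy by 7.8 kcal/mol.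

The methoxycarbonyl member's reaction energy less the methyl member's equals the energy of an exchange on paper, in which the methoxycarbonyl member's reaction runs forwards and the methyl member's backwards.

Putting ωB97M-V/def2-TZVP in place of M06-2X/def2-TZVP shifts the methyl member's reaction energy by -1.0 kcal/mol and the methoxycarbonyl member's by -1.5 kcal/mol; the difference was +8.3 kcal/mol and becomes +7.8 kcal/mol: a change of 0.5 kcal/mol.

For 527 pairs from 530 reactions of the class, a pair's difference changes by a median of 0.2 kcal/mol, against 0.7 kcal/mol for a reaction energy alone, both as sizes; in eight pairs out of ten the change is 0.5 kcal/mol or less; ranking is possible at M06-2X/def2-TZVP for 373 pairs: at ωB97M-V/def2-TZVP the ranking comes out the same in 354, opposite in none, too close to call in 19; this pair was itself counted.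

Given a further pair from this class, the difference at ωB97M-V/def2-TZVP can be put equal to the one at M06-2X/def2-TZVP, a rule that is off by 0.5 kcal/mol or less eight times out of ten; of the 373 ranked pairs the ranking survives in 354; one reaction energy alone shifts by 0.7 kcal/mol in the median, at least double the 0.2 kcal/mol of a difference; the 0.5 kcal/mol reflects how the differences scatter, not how accurate either level is.

The rule, applied to this pair, misses by 0.5 kcal/mol, within the 0.5 kcal/mol allowed; the methyl member stays the lower member, at M06-2X/def2-TZVP and at ωB97M-V/def2-TZVP.

How often such an estimate holds was counted on some computed cases of the class; for further cases it may hold less often.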